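I start with what is drawn. The dipole is `[N-:8]=[N+:4]=[CH:9]c1ccccc1`: C9 carries a phenyl ring and one hydrogen, N4 sits in the middle, N8 is the terminal nitrogen. The partner is `COC(=O)[C:1]#[C:7]C(F)(F)F`: C1 carries the methyl ester group, C7 carries the trifluoromethyl group. The product is `COC(=O)[C:1]1=[C:7](C(F)(F)F)[N:8]=[N:4][C@@H:9]1c1ccccc1`. C9-C1 forms. N8-C7 forms. The reacting atoms close a ring of five atoms at the transition state.

What would one expect from this alone? The forecaster reasoned that the carbon end of the dipole is its nucleophilic end and that the phenyl group makes it a better donor. It reasoned that the two groups on the alkyne pull its acceptor orbital down. The barrier should then sit below that of a plain alkyne, though the forecaster thought that this functional places such barriers somewhat above other density functional estimates. For the reaction energy the forecaster argued that two pi bonds are traded for two sigma bonds, and it expected the ester to conjugate with the new ring double bond. A strongly negative value was expected.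

Now I need an energy, and a convention goes with it: energies are given in electronic energy at ωB97M-V/def2-TZVP//B3LYP-D3(BJ)/def2-SVP in the gas phase, unless something else is named, and a barrier is counted from the separated molecules. For the saddle point the calculation finds a barrier of 5.0 kcal/mol in electronic energy above the separated molecules at ωB97M-V/def2-TZVP//B3LYP-D3(BJ)/def2-SVP in the gas phase. The blind forecast of 12.0 kcal/mol for the barrier in electronic energy above the separated molecules at ωB97M-V/def2-TZVP//B3LYP-D3(BJ)/def2-SVP in the gas phase was 7.0 kcal/mol too high. On the product side I get a reaction energy in electronic energy between the separate, relaxed molecules of the two sides at ωB97M-V/def2-TZVP//B3LYP-D3(BJ)/def2-SVP in the gas phase that comes to -59.6 kcal/mol. As for the drop to the product, the blind forecast of -42.0 kcal/mol for the reaction energy in electronic energy between the separate, relaxed molecules of the two sides at ωB97M-V/def2-TZVP//B3LYP-D3(BJ)/def2-SVP in the gas phase was 17.6 kcal/mol too high.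

That was one kind of energy. I go on to the next. Going from electronic energy to electronic energy with zero-point energy at B3LYP-D3(BJ)/def2-SVP in the gas phase moves the barrier, counted from the separated molecules, by 0.9 kcal/mol, which counts as about the same. Then enthalpy. The enthalpy of activation is the difference in heat content between saddle point and starting point, thermal terms included. Going from electronic energy to enthalpy at B3LYP-D3(BJ)/def2-SVP in the gas phase moves the barrier, counted from the separated molecules, by 0.6 kcal/mol, which counts as about the same. Free energy is the step I check next. The same saddle point now has a barrier of 20.4 kcal/mol in free energy (harmonic, 1 atm) above the separated molecules at ωB97M-V/def2-TZVP//B3LYP-D3(BJ)/def2-SVP in the gas phase. With the low modes treated after Grimme it becomes a barrier of 21.0 kcal/mol in free energy (low modes after Grimme, 1 atm) above the separated molecules at ωB97M-V/def2-TZVP//B3LYP-D3(BJ)/def2-SVP in the gas phase. Changing the standard state leaves me with a barrier of 19.1 kcal/mol in free energy (low modes after Grimme, 1 M) above the separated molecules at ωB97M-V/def2-TZVP//B3LYP-D3(BJ)/def2-SVP in the gas phase.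

Same saddle point, several numbers already. One choice remains: the starting point of the count. The two partners can form a complex on the way in. Counting from there, I find a barrier of 12.8 kcal/mol in electronic energy above the complex of the two partners at ωB97M-V/def2-TZVP//B3LYP-D3(BJ)/def2-SVP in the gas phase. In free energy from that complex the computed value is a barrier of 15.1 kcal/mol in free energy (harmonic, 1 atm) above the complex of the two partners at ωB97M-V/def2-TZVP//B3LYP-D3(BJ)/def2-SVP in the gas phase. How far apart do the two zeros lie at the level of the geometry? There, counted from the complex of the two partners the barrier in electronic energy at B3LYP-D3(BJ)/def2-SVP in the gas phase is 9.9 kcal/mol higher than counted from the separated molecules. Keep basis-set superposition in mind: with a double-zeta basis, partners that sit close use each other's basis functions, so the complex and the saddle point both come out a few kcal/mol too low relative to the separated molecules.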